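Which groups sit on the reacting atoms of `Fc1c(F)c(F)c([C:1]#[N+:8][S-:5])c(F)c1F.CS[CH:9]=[CH2:7]>>CS[C@@H:9]1[C:1](c2c(F)c(F)c(F)c(F)c2F)=[N:8][S:5][CH2:7]1`? A pentafluorophenyl ring sits on C1, and C1 is joined to N8, which carries S5 at the end of the chain. In the other molecule, C9 carries a methylthio group and C7 is a methylene end.

The step drawn here, read from left to right, is a 1,3-dipolar cycloaddition of a nitrile sulfide to an alkene.

Which bonds must change? C1-C9 forms and S5-C7 forms, while C9-C7 drops to a single bond and C1-N8 drops from a triple to a double bond. The drawn product holds a five-membered ring.

What should the structures alone lead one to think about the climb? From the structures one would expect the pentafluorophenyl ring to pull density from C1 and the methylthio group to push density toward C7. That match should make the addition easy. The forecaster argued that polarity would favour C7 attacking C1. The drawn pairing of C1 with C9 should therefore raise the barrier somewhat.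

And what should the end of the path look like? The forecaster reasoned that a nitrile sulfide would be an unstable species. The two new single bonds should be comfortably strong, and the forecaster expected the product to lie under the separated molecules.

How high is the climb in the calculation? Energies are given in electronic energy at ωB97M-V/def2-TZVP//B3LYP-D3(BJ)/def2-SVP in the gas phase, unless something else is named, and a barrier is counted from the separated molecules. The calculation finds a barrier in electronic energy above the separated molecules at ωB97M-V/def2-TZVP//B3LYP-D3(BJ)/def2-SVP in the gas phase that comes to 8.3 kcal/mol. The blind forecast of 13.0 kcal/mol for the barrier in electronic energy above the separated molecules at ωB97M-V/def2-TZVP//B3LYP-D3(BJ)/def2-SVP in the gas phase was 4.7 kcal/mol too high.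

Does the count have to start from the separated molecules? The two partners also form a complex, and from that minimum the same saddle point stands at a barrier in electronic energy above the complex of the two partners at ωB97M-V/def2-TZVP//B3LYP-D3(BJ)/def2-SVP in the gas phase that comes to 16.7 kcal/mol.

How far apart do the two zeros lie? Counted from the complex of the two partners the barrier in electronic energy at B3LYP-D3(BJ)/def2-SVP in the gas phase is 10.4 kcal/mol higher than counted from the separated molecules. Keep basis-set superposition in mind: with a double-zeta basis, partners that sit close use each other's basis functions, so the complex and the saddle point both come out a few kcal/mol too low relative to the separated molecules.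

What do other levels make of the same geometries? The barrier in electronic energy above the separated molecules in the gas phase, always with the saddle point and the minima on both sides as optimised at B3LYP-D3(BJ)/def2-SVP, comes to 4.3 kcal/mol at B3LYP-D3(BJ)/def2-SVP, 8.2 kcal/mol at M06-2X/6-311+G(d,p), 6.9 kcal/mol at PBE0-D3(BJ)/def2-TZVP, 9.7 kcal/mol at ωB97X-D/6-311+G(d,p) and 8.3 kcal/mol at ωB97M-V/def2-TZVP. Shift by shift, set against B3LYP-D3(BJ)/def2-SVP, M06-2X/6-311+G(d,p)//B3LYP-D3(BJ)/def2-SVP raises the barrier, counted from the separated molecules, by 4.0 kcal/mol, both in electronic energy in the gas phase. In the same comparison, set against B3LYP-D3(BJ)/def2-SVP, PBE0-D3(BJ)/def2-TZVP//B3LYP-D3(BJ)/def2-SVP raises the barrier, counted from the separated molecules, by 2.6 kcal/mol, both in electronic energy in the gas phase. Likewise, set against B3LYP-D3(BJ)/def2-SVP, ωB97X-D/6-311+G(d,p)//B3LYP-D3(BJ)/def2-SVP raises the barrier, counted from the separated molecules, by 5.5 kcal/mol, both in electronic energy in the gas phase.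

What does a surrounding continuum do? For toluene, going from the gas phase to a conductor-like polarizable continuum model of toluene at B3LYP-D3(BJ)/def2-SVP, in electronic energy, raises the barrier, counted from the separated molecules, by 1.3 kcal/mol, and going from the gas phase to the SMD (solvation model based on density) continuum model of toluene at B3LYP-D3(BJ)/def2-SVP, in electronic energy, raises the barrier, counted from the separated molecules, by 2.0 kcal/mol. For acetonitrile, going from the gas phase to a conductor-like polarizable continuum model of acetonitrile at B3LYP-D3(BJ)/def2-SVP, in electronic energy, raises the barrier, counted from the separated molecules, by 2.5 kcal/mol, and going from the gas phase to the SMD (solvation model based on density) continuum model of acetonitrile at B3LYP-D3(BJ)/def2-SVP, in electronic energy, raises the barrier, counted from the separated molecules, by 2.9 kcal/mol.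

Where does the step lead? The path ends with a reaction energy of -45.3 kcal/mol in electronic energy between the minima at the two ends of the path at ωB97M-V/def2-TZVP//B3LYP-D3(BJ)/def2-SVP in the gas phase. The geometry's own level gives a reaction energy of -34.9 kcal/mol in electronic energy between the minima at the two ends of the path at B3LYP-D3(BJ)/def2-SVP in the gas phase. The separated molecules show a reaction energy of -53.7 kcal/mol in electronic energy between the separate, relaxed molecules of the two sides at ωB97M-V/def2-TZVP//B3LYP-D3(BJ)/def2-SVP in the gas phase. The blind forecast of -46.0 kcal/mol for the reaction energy in electronic energy between the separate, relaxed molecules of the two sides at ωB97M-V/def2-TZVP//B3LYP-D3(BJ)/def2-SVP in the gas phase was 7.7 kcal/mol too high.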